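Which bonds are made and broken in `[CH3:7][OH:5].CC(C)C[N:9]=[CH2:1]>>[CH2:7]=[O:5].CC(C)C[NH:9][CH3:1]`, and what barrier does the step carry? As drawn, from left to right, this step is an uncatalysed transfer of two hydrogens from an alcohol to an imine. H7-C1 and H5-N9 are the bonds to be made, H7-C7 and O5-H5 the bonds to be broken. The alcohol is methanol, `[CH3:7][OH:5]`: C7 bears three hydrogens, H7 among them, and O5 bears H5. The imine is `[CH2:1]=[N:9]CC(C)C`: C1 is a methylene end, double-bonded to N9, and N9 carries an isobutyl group. C7 and O5 are the neighbouring atoms that give up hydrogen, C1 and N9 the neighbouring atoms that take it up. C7-O5 rises to a double bond, giving formaldehyde, `[CH2:7]=[O:5]`, with two hydrogens on C7. C1-N9 drops to a single bond, giving the secondary amine `[CH3:1][NH:9]CC(C)C`: C1 is now a methyl carbon and N9 bears the former H5 beside its isobutyl group. Both barriers are electronic energies in the gas phase, counted from the separated molecules, on geometries from B3LYP-D3(BJ)/def2-SVP. +11.2 kcal/mol: by so much this step's barrier moves from B3LYP-D3(BJ)/def2-SVP, 18.2 kcal/mol, to ωB97M-V/def2-TZVP, 29.4 kcal/mol. Eight of ten of the 92 steps of its class computed alike show a move between +10.2 kcal/mol and +11.9 kcal/mol, with a median of +10.8 kcal/mol: this step lies inside that span. What carries over to a next step computed alike is the barrier at B3LYP-D3(BJ)/def2-SVP plus the class's median, with an allowance of 1.1 kcal/mol, as an estimate of the barrier at ωB97M-V/def2-TZVP: in the class itself that held for eight of ten or more of the steps. Taken as it is, this step's barrier at B3LYP-D3(BJ)/def2-SVP misses the one at ωB97M-V/def2-TZVP by 11.2 kcal/mol; with the median added the sum reads 29.0 kcal/mol and misses by 0.4 kcal/mol: within the allowance. This step belongs to the 92 steps counted.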